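In `C/[N:2]=[N+:1](\C)[N-:4]c1ccc(F)cc1.C[C:6]#[CH:9]>>C[N:2]1[N:1](C)[N:4](c2ccc(F)cc2)[C:6](C)=[CH:9]1` the bonds you have to make are N2-C9 and N4-C6. The step drawn here, read from left to right, is a 1,3-dipolar cycloaddition of an azimine to an alkyne. And the bonds to break? None is broken outright: N2-N1 drops to a single bond, and C9-C6 drops to a double bond.

What are the two molecules? Start with the azimine, `C/[N:2]=[N+:1](\C)[N-:4]c1ccc(F)cc1`. It is an open chain of three nitrogens, running N2, N1, N4. N2 carries a methyl group and is double-bonded to N1. N1, the middle nitrogen, carries another methyl group and the formal positive charge. N4 carries the formal negative charge and a phenyl ring with fluorine para to N4, and a single bond joins it to N1.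

And the partner? `[CH:9]#[C:6]C` is propyne: a triple bond between C6 and C9, with a methyl group on C6 and a hydrogen on C9. Which end goes to which, then? The labels tell you: N2, the nitrogen with the methyl group, is joined to C9, the carbon with the hydrogen, and N4, the nitrogen with the aryl ring, is joined to C6, the carbon with the methyl group.

What is new in the product, `C[C:6]1=[CH:9][N:2](C)[N:1](C)[N:4]1c1ccc(F)cc1`? A five-membered ring of N2, N1, N4, C6 and C9, with formal charges gone from N1 and N4. N2 now bears its methyl group between N1 and C9; N4 bears its aryl ring between N1 and C6; C6 bears its methyl group and C9 its hydrogen, on either end of the ring's double bond.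

Gas phase, electronic energies, barriers from the separated molecules; the geometries come from B3LYP-D3(BJ)/def2-SVP. Between B3LYP/def2-SVP and B3LYP-D3(BJ)/def2-SVP this step's barrier moves by -8.3 kcal/mol: from 19.3 kcal/mol to 11.0 kcal/mol. Eight of ten of the 255 steps of its class computed alike show a move between -10.2 kcal/mol and -7.4 kcal/mol, with a median of -8.8 kcal/mol: this step lies inside that span. For a next step of this class computed alike: add the class's median to the barrier at B3LYP/def2-SVP and allow for 1.4 kcal/mol: so near the sum came to the barrier at B3LYP-D3(BJ)/def2-SVP in eight of ten or more of these steps. This step's own sum, 10.5 kcal/mol, misses its barrier at B3LYP-D3(BJ)/def2-SVP by 0.5 kcal/mol: within the allowance.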